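`COc1cccc([C@@H:9]2[CH:1]=[CH:5][CH2:3][S@:2](=O)[O:7]2)c1`

The ring of atoms in which the bonds change has six members, C9, C1, C5, C3, S2 and O7, and it is the ring on the left of `COc1cccc([C@@H:9]2[CH:1]=[CH:5][CH2:3][S@:2](=O)[O:7]2)c1>>COc1cccc(/[CH:9]=[CH:1]\[CH:5]=[CH2:3])c1.O=[S:2]=[O:7]`. C9 carries a benzene ring with a methoxy group in the meta position and is bonded to O7. C1 and C5 share the double bond of the six-membered ring, C3 is a methylene carbon between C5 and S2, and S2 carries a second oxygen outside the ring. C9 and S2 are both stereocentres as drawn. The step drawn here, read from left to right, is a retro-hetero-Diels-Alder loss of sulfur dioxide from a sultine to a diene. Two bonds break, C3-S2 and C9-O7. The four carbons C9, C1, C5 and C3 stay connected as a chain. C1-C5 drops to a single bond, and C3-C5 and C1-C9 rise to double bonds. O7-S2 rises to a double bond, and S2 departs with its two oxygens as sulfur dioxide. The diene on the right is drawn with the benzene ring and C5 cis across C1-C9, and neither stereocentre of the sultine remains.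

How high is the saddle point between the sultine and these two products? From which point is that height counted? And how does the number respond when the same structures are treated at other levels of theory?

For the energies, the level is ωB97M-V/def2-TZVP//B3LYP-D3(BJ)/def2-SVP in the gas phase and the energies are given in electronic energy, unless something else is named; a barrier is counted from the reactant at its lowest located minimum. On this count, the calculation finds a barrier of 25.6 kcal/mol in electronic energy above the reactant at its lowest located minimum at ωB97M-V/def2-TZVP//B3LYP-D3(BJ)/def2-SVP in the gas phase. The minimum at the reactant end of the path offers a starting point of its own. Counted from there, the same saddle point has a barrier of 24.2 kcal/mol in electronic energy above the minimum at the reactant end of the path at ωB97M-V/def2-TZVP//B3LYP-D3(BJ)/def2-SVP in the gas phase.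

The next question concerns the level of theory. The structures stay as they are, and only the energy evaluated on them changes. Side by side, with the saddle point and the minima on both sides kept as optimised at B3LYP-D3(BJ)/def2-SVP, the barrier in electronic energy above the reactant at its lowest located minimum in the gas phase comes to 18.7 kcal/mol at B3LYP-D3(BJ)/def2-SVP, 15.5 kcal/mol at B3LYP-D3(BJ)/def2-TZVP, 27.4 kcal/mol at M06-2X/6-311+G(d,p), 24.6 kcal/mol at ωB97X-D/def2-TZVP and 25.6 kcal/mol at ωB97M-V/def2-TZVP. Each entry can also be read as a shift from the level on which the geometries were optimised. The first comparison keeps the functional: in electronic energy in the gas phase, the change from B3LYP-D3(BJ)/def2-SVP to B3LYP-D3(BJ)/def2-TZVP//B3LYP-D3(BJ)/def2-SVP lowers the barrier, counted from the reactant at its lowest located minimum, by 3.2 kcal/mol. The second takes another functional and another basis set: in electronic energy in the gas phase, the change from B3LYP-D3(BJ)/def2-SVP to M06-2X/6-311+G(d,p)//B3LYP-D3(BJ)/def2-SVP raises the barrier, counted from the reactant at its lowest located minimum, by 8.7 kcal/mol. The third also replaces both: in electronic energy in the gas phase, the change from B3LYP-D3(BJ)/def2-SVP to ωB97X-D/def2-TZVP//B3LYP-D3(BJ)/def2-SVP raises the barrier, counted from the reactant at its lowest located minimum, by 5.9 kcal/mol.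

Where does the step lead? The path ends with a reaction energy of 4.0 kcal/mol in electronic energy between the minima at the two ends of the path at ωB97M-V/def2-TZVP//B3LYP-D3(BJ)/def2-SVP in the gas phase. The same path shows a reaction energy of 5.4 kcal/mol in electronic energy between the minima at the two ends of the path at B3LYP-D3(BJ)/def2-SVP in the gas phase. The transition state computed for this step is the exo one.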